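Which bonds have to be made and broken here? Read them off the labelled atoms: `C=C[C:3](C(=O)OC)=[N+:8]=[N-:9].C[C:1]#[C:4]Br>>C=C[C@@:3]1(C(=O)OC)[N:8]=[N:9][C:1](C)=[C:4]1Br`. The step drawn here, read from left to right, is a 1,3-dipolar cycloaddition of a diazo compound to an alkyne.

Two bonds form, C3-C4 and N9-C1, and none breaks. What happens to the bonds already there? C3-N8 drops to a single bond, and C4-C1, triple in the alkyne, is a double bond in the product. Now look at each molecule. You have the diazo compound as one partner: C3 is its carbon, N8 the central nitrogen with the formal positive charge, and N9 the end nitrogen with the formal negative charge. Beyond N8, C3 carries a vinyl group and a methyl ester group, bonded through the ester's carbonyl carbon. The other partner is an alkyne with a methyl group on C1 and a bromine atom on C4. What does C3 look like in the product? It has four different neighbours: N8, C4, the vinyl carbon and the carbonyl carbon, and the product is drawn with one configuration there. The product carries no formal charges, and C3, N8, N9, C1 and C4 make up its five-membered ring.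

As its zero a barrier has the separated molecules; the geometries are those optimised in the gas phase, and a solvent model enters by single-point energies on them; the level is B3LYP-D3(BJ)/def2-SVP throughout, and the kind of energy is electronic. From a conductor-like polarizable continuum model of acetonitrile to the SMD (solvation model based on density) continuum model of acetonitrile this step's barrier goes from 17.6 kcal/mol to 17.0 kcal/mol: a change of -0.6 kcal/mol. With 520 steps of this class counted, this change of model moves the barrier by -0.8 kcal/mol in the median; -1.3 kcal/mol to -0.2 kcal/mol covers eight of ten steps; this step, itself counted, lies within that span. Where a further step of this class comes in, the estimate of the barrier in the SMD model of acetonitrile is the value in the conductor-like model of acetonitrile less 0.8 kcal/mol, the margin being 0.6 kcal/mol, the span's greatest distance from the median; such a margin leaves each model's own error aside; the margin of this class is larger than half of its median shift (0.6 kcal/mol against 0.8 kcal/mol): in eight of ten counted steps the barrier shifts the same way, by -1.3 kcal/mol at one end and -0.2 kcal/mol at the other. For the step at hand, 17.6 kcal/mol less 0.8 kcal/mol gives 16.8 kcal/mol, while the SMD model of acetonitrile gives 17.0 kcal/mol, and that leaves 0.2 kcal/mol, inside the margin; had nothing been taken off, 0.6 kcal/mol would lie between the two.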